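`C[N:8]1[C:4](=[O:5])[C:3](=O)[C:6](Cl)=[C:1]1c1c(F)c(F)c(F)c(F)c1F>>C/[N:8]=[C:1](\c1c(F)c(F)c(F)c(F)c1F)[C:6](Cl)=[C:3]=O.[C-:4]#[O+:5]`

`CC(=O)c1ccc([C:1]2=[C:6](Cl)[C:3](=O)[C:4](=[O:5])[N:8]2C)cc1>>CC(=O)c1ccc(/[C:1]([C:6](Cl)=[C:3]=O)=[N:8]\C)cc1.[C-:4]#[O+:5]`

As drawn, from left to right, either reaction is a loss of carbon monoxide from a pyrrole-2,3-dione to an imidoylketene.

In the pentafluorophenyl member and the 4-acetylphenyl member alike, the ring and the bond changes are the same. Each reactant is a five-membered ring of one nitrogen and four carbons. Going round it from N8, one meets C4, a carbonyl carbon bearing O5; C3, a second carbonyl carbon; C6, which bears chlorine; and C1, which closes the ring back to N8 and is joined to C6 by the ring's carbon-carbon double bond. A methyl group sits on N8.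

Two bonds break, N8-C4 and C4-C3, and the drawing shows no new bond between atoms that were unbonded. C4 and O5 leave the ring as one molecule, and C4-O5 rises to a triple bond. In the open chain left behind, N8-C1 rises to a double bond, C6-C1 drops to a single bond and C3-C6 rises to a double bond.

The one group that differs stands on C1. In the pentafluorophenyl member it is a benzene ring with fluorine on all five free carbons; in the 4-acetylphenyl member it is a benzene ring with an acetyl group opposite the point of attachment. C1 keeps its three neighbours and loses no bond, while both of its ring bonds change order; one of those neighbours is N8, which loses C4.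

Each member gives carbon monoxide and an imidoylketene, with C3 as the ketene carbon bearing its oxygen, and with the methyl group, the chlorine and the varied group in their original places.

The energies at both levels rest on the geometries optimised at B3LYP-D3(BJ)/def2-SVP; for either member a barrier is the height above the reactant at its lowest located minimum; gaps of 1.0 kcal/mol or less are left uncalled; every barrier below is an electronic energy in the gas phase.

At B3LYP-D3(BJ)/def2-SVP, the pentafluorophenyl member has a barrier of 48.2 kcal/mol and the 4-acetylphenyl member one of 50.4 kcal/mol; between the two lies a gap of 2.2 kcal/mol, the pentafluorophenyl member being the lower.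

The barriers at ωB97M-V/def2-TZVP are 45.6 kcal/mol for the pentafluorophenyl member and 47.3 kcal/mol for the 4-acetylphenyl member: the two lie 1.7 kcal/mol apart, and the pentafluorophenyl member has the lower barrier.

Between B3LYP-D3(BJ)/def2-SVP and ωB97M-V/def2-TZVP the two barriers move by -2.6 kcal/mol (the pentafluorophenyl member) and -3.1 kcal/mol (the 4-acetylphenyl member); with its sign, as the 4-acetylphenyl member's barrier less the pentafluorophenyl member's, the gap reads +2.2 kcal/mol and then +1.7 kcal/mol: a move of 0.5 kcal/mol.

Over 218 counted pairs, made of 155 reactions of this class, the same change of level moves a barrier by 2.7 kcal/mol in the median and a pair's gap by 0.4 kcal/mol, sizes without sign; eight of ten gaps move by 1.0 kcal/mol or less; of the 152 pairs whose gap is called at B3LYP-D3(BJ)/def2-SVP, the order at ωB97M-V/def2-TZVP is the same in 131, the reverse in none and too close to call in 21; the count takes in this pair too.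

If a further pair of this class is in question, the gap at B3LYP-D3(BJ)/def2-SVP carries over to ωB97M-V/def2-TZVP as it is, within 1.0 kcal/mol in eight cases of ten; a single barrier is another matter: its median move, 2.7 kcal/mol, is at least twice the gap's, 0.4 kcal/mol; how true either level is lies outside these numbers.

This pair's own move of the gap, 0.5 kcal/mol, lies within the 1.0 kcal/mol that covers eight cases of ten; and the order stands: the lower barrier is the pentafluorophenyl member's at B3LYP-D3(BJ)/def2-SVP and at ωB97M-V/def2-TZVP.

How often such an estimate holds was counted on some computed cases of the class; for further cases it may hold less often.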